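`C=CC[N+:1](=[CH2:6])[O-:2].FC(F)(F)[CH:8]=[CH2:5]`

Five atoms make up the ring in which the bonds change: C6, N1 and O2 of `C=CC[N+:1](=[CH2:6])[O-:2]`, and C8 and C5 of `FC(F)(F)[CH:8]=[CH2:5]`. N1 carries the formal positive charge, O2 the negative one, and the allyl group on N1 stays outside the ring. C8 bears the trifluoromethyl group; C5 is the methylene end of the alkene. Two new bonds close the ring: C6-C8 forms and O2-C5 forms. Within the ring, C6-N1 drops to a single bond and C8-C5 drops to a single bond. The product `C=CC[N:1]1[CH2:6][C@H:8](C(F)(F)F)[CH2:5][O:2]1` is a saturated five-membered heterocycle with the trifluoromethyl group on C8. The saddle point located for this step has the endo shape.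

How high is the barrier of this one saddle point, and how does the figure depend on the kind of energy and on the level at which it is quoted? A convention comes before any value: barriers are counted from the separated molecules; unless something else is named they are given in electronic energy, in the gas phase, at ωB97M-V/def2-TZVP//B3LYP-D3(BJ)/def2-SVP. Under that convention the calculation gives a barrier in electronic energy above the separated molecules at ωB97M-V/def2-TZVP//B3LYP-D3(BJ)/def2-SVP in the gas phase that comes to 7.6 kcal/mol.

The kind of energy is varied next. Zero-point energy is the vibrational energy that a molecule keeps even in its quantum ground state, summed over all its normal modes. With this term included, the result is a barrier in electronic energy with zero-point energy above the separated molecules at ωB97M-V/def2-TZVP//B3LYP-D3(BJ)/def2-SVP in the gas phase that comes to 9.5 kcal/mol. The thermal terms then lead to a barrier in enthalpy above the separated molecules at ωB97M-V/def2-TZVP//B3LYP-D3(BJ)/def2-SVP in the gas phase that comes to 8.7 kcal/mol. What does the step to free energy do? In the harmonic treatment, going from electronic energy to free energy (harmonic, 1 atm) at B3LYP-D3(BJ)/def2-SVP in the gas phase raises the barrier, counted from the separated molecules, by 15.3 kcal/mol. The computed value is then a barrier in free energy (harmonic, 1 atm) above the separated molecules at ωB97M-V/def2-TZVP//B3LYP-D3(BJ)/def2-SVP in the gas phase that comes to 22.9 kcal/mol. A change of standard state alone yields a barrier in free energy (harmonic, 1 M) above the separated molecules at ωB97M-V/def2-TZVP//B3LYP-D3(BJ)/def2-SVP in the gas phase that comes to 21.0 kcal/mol. With the low modes treated after Grimme and the same standard state, the saddle point has a barrier in free energy (low modes after Grimme, 1 M) above the separated molecules at ωB97M-V/def2-TZVP//B3LYP-D3(BJ)/def2-SVP in the gas phase that comes to 21.5 kcal/mol.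

The level of theory is the other variable. With the structures kept fixed, on the geometries optimised at B3LYP-D3(BJ)/def2-SVP, the saddle point's and those of the minima on both sides, the barrier in electronic energy above the separated molecules in the gas phase comes to 1.2 kcal/mol at B3LYP-D3(BJ)/def2-SVP, 0.6 kcal/mol at B3LYP-D3(BJ)/6-31G(d), 8.1 kcal/mol at B3LYP-D3(BJ)/def2-TZVP, 3.4 kcal/mol at ωB97X-D/def2-SVP and 7.6 kcal/mol at ωB97M-V/def2-TZVP. Against the level of the geometry itself, going from B3LYP-D3(BJ)/def2-SVP to B3LYP-D3(BJ)/6-31G(d)//B3LYP-D3(BJ)/def2-SVP, in electronic energy in the gas phase, moves the barrier, counted from the separated molecules, by 0.6 kcal/mol, which counts as about the same. For the triple-zeta basis with the same functional, going from B3LYP-D3(BJ)/def2-SVP to B3LYP-D3(BJ)/def2-TZVP//B3LYP-D3(BJ)/def2-SVP, in electronic energy in the gas phase, raises the barrier, counted from the separated molecules, by 6.8 kcal/mol. For the range-separated functional in the small basis, going from B3LYP-D3(BJ)/def2-SVP to ωB97X-D/def2-SVP//B3LYP-D3(BJ)/def2-SVP, in electronic energy in the gas phase, raises the barrier, counted from the separated molecules, by 2.2 kcal/mol. The remaining way of quoting this saddle point is a barrier in free energy (low modes after Grimme, 1 atm) above the separated molecules at ωB97M-V/def2-TZVP//B3LYP-D3(BJ)/def2-SVP in the gas phase that comes to 23.4 kcal/mol.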